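`C=[C:6]([C:2](N)=[CH2:3])[N:4](C)N`

An amino group sits on C2, and N4 carries a methyl group and an amino group, in the step `C=[C:6]([C:2](N)=[CH2:3])[N:4](C)N>>C=[C:6]1[C-:2](N)[CH2:3][N@+:4]1(C)N`. The steps classed with this one are steps that start from one molecule, taken from a public data set and computed anew; they share one pattern of bonds with it: a carbon-nitrogen bond forms and a carbon-carbon double bond becomes a single bond. For the class it counts which bonds change and which of them share an atom, nothing else in the molecule; no member has more than 10 non-hydrogen atoms. The reactant is an open-chain diene: C3 is a terminal methylene carbon doubly bonded to C2, C2 is singly bonded to C6, and C6 is doubly bonded to an unlabelled methylene carbon. C6 also bears N4, so the two inner carbons of the diene each carry a nitrogen substituent. N4 is a neutral nitrogen with three single bonds, to C6, to the methyl carbon and to the amino nitrogen. In the step, N4-C3 forms between this nitrogen and the terminal carbon of the neighbouring double bond, and C2-C3 drops to a single bond. N4, C3, C2 and C6 now make up a four-membered ring, with the methylene group on C6 exocyclic. N4 has four bonds, to C3, C6, the methyl group and the amino group, carries a formal positive charge and is drawn as a stereocentre. C2 carries a formal negative charge beside its amino group, and C3 is a methylene carbon between C2 and N4. Barriers from the minimum at the reactant end of the path, in electronic energy, in the gas phase, on geometries optimised at B3LYP-D3(BJ)/def2-SVP. +0.2 kcal/mol: by so much this step's barrier moves from B3LYP-D3(BJ)/def2-SVP, 67.2 kcal/mol, to ωB97M-V/def2-TZVP, 67.4 kcal/mol. Among the 96 steps of its class computed alike the median move is -0.5 kcal/mol; between -3.4 kcal/mol and +2.8 kcal/mol lie eight of ten: this step lies inside that span. In the median the class hardly moves, by -0.5 kcal/mol: what matters is the allowance; for a next step computed alike expect the barrier at ωB97M-V/def2-TZVP within 3.3 kcal/mol of its barrier at B3LYP-D3(BJ)/def2-SVP plus the class's median: of the steps counted, eight of ten or more bear that out. This step's own barriers, 67.2 kcal/mol at B3LYP-D3(BJ)/def2-SVP and 67.4 kcal/mol at ωB97M-V/def2-TZVP, differ by 0.2 kcal/mol; adding the median gives 66.7 kcal/mol and leaves 0.7 kcal/mol: within the allowance; here the barrier at B3LYP-D3(BJ)/def2-SVP taken as it is lies nearer than the sum. This step is one of the 96 steps counted.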